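`FC(F)(F)[C:6]#[N+:1][O-:3].O=C1CCC[CH:4]=[C:8]1Cl`

Student: If a paper quotes one barrier for this cycloaddition, how does that number depend on the level that stands behind it?

Start with the bonds, and leave the energies for later. Two new bonds have to be made: C6-C4 forms, and O3-C8 forms. The first partner is `FC(F)(F)[C:6]#[N+:1][O-:3]`, where C6 carries the trifluoromethyl group and is joined through N1 to O3, the atom with the formal negative charge. The second is `O=C1CCC[CH:4]=[C:8]1Cl`, a six-membered ring with a ketone, in which C8 bears the chlorine and C4 bears a hydrogen. In the product `O=C1CCC[C@@H:4]2[C:6](C(F)(F)F)=[N:1][O:3][C@:8]12Cl` the link C6-N1 drops to a double bond and C4-C8 drops to a single bond. C4 and C8 now belong to both rings of a bicyclic molecule. At the saddle point the reacting atoms C6, N1, O3, C8 and C4 form a ring of five atoms.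

The saddle point and the minima on both sides were optimised at B3LYP-D3(BJ)/def2-SVP in the gas phase. Each of the three other levels is a single point on those geometries. What does going to each of them do to the barrier? And how high does the barrier then stand at each?

One convention is needed here: what follows is electronic energy at B3LYP-D3(BJ)/def2-SVP in the gas phase wherever nothing else is named, with each barrier counted from the separated molecules.

Now the shifts, with the levels taken by name. For the first of them, in electronic energy in the gas phase, the change from B3LYP-D3(BJ)/def2-SVP to ωB97M-V/def2-TZVP//B3LYP-D3(BJ)/def2-SVP raises the barrier, counted from the separated molecules, by 6.1 kcal/mol. The next two levels share a name up to the basis set. With the one, in electronic energy in the gas phase, the change from B3LYP-D3(BJ)/def2-SVP to ωB97X-D/6-311+G(d,p)//B3LYP-D3(BJ)/def2-SVP raises the barrier, counted from the separated molecules, by 5.9 kcal/mol. With the other, in electronic energy in the gas phase, the change from B3LYP-D3(BJ)/def2-SVP to ωB97X-D/def2-TZVP//B3LYP-D3(BJ)/def2-SVP raises the barrier, counted from the separated molecules, by 8.5 kcal/mol.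

Then the barriers themselves, in the same order. As the starting value, the geometry's own level has a barrier in electronic energy above the separated molecules at B3LYP-D3(BJ)/def2-SVP in the gas phase that comes to 7.1 kcal/mol. The first single point yields a barrier in electronic energy above the separated molecules at ωB97M-V/def2-TZVP//B3LYP-D3(BJ)/def2-SVP in the gas phase that comes to 13.2 kcal/mol. After it stands a barrier in electronic energy above the separated molecules at ωB97X-D/6-311+G(d,p)//B3LYP-D3(BJ)/def2-SVP in the gas phase that comes to 12.9 kcal/mol. The remaining single point comes out with a barrier in electronic energy above the separated molecules at ωB97X-D/def2-TZVP//B3LYP-D3(BJ)/def2-SVP in the gas phase that comes to 15.5 kcal/mol.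

You may also ask what the step as a whole releases, from the two separate molecules to the bicyclic product. In the calculation, the geometry's own level has a reaction energy in electronic energy between the separate, relaxed molecules of the two sides at B3LYP-D3(BJ)/def2-SVP in the gas phase that comes to -42.3 kcal/mol. Next in the order comes a reaction energy in electronic energy between the separate, relaxed molecules of the two sides at ωB97M-V/def2-TZVP//B3LYP-D3(BJ)/def2-SVP in the gas phase that comes to -50.3 kcal/mol. The third entry is a reaction energy in electronic energy between the separate, relaxed molecules of the two sides at ωB97X-D/6-311+G(d,p)//B3LYP-D3(BJ)/def2-SVP in the gas phase that comes to -47.3 kcal/mol. The fourth is a reaction energy in electronic energy between the separate, relaxed molecules of the two sides at ωB97X-D/def2-TZVP//B3LYP-D3(BJ)/def2-SVP in the gas phase that comes to -43.7 kcal/mol.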